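`C1CC([C@H:7]2[c:3]3[cH:9][cH:1][cH:4][cH:6][c:5]3[CH2:10]2)C1`

A cyclobutyl group and one hydrogen sit on C7, and two hydrogens sit on C10. Next to them stand C3 and C5, the two fusion carbons shared with the benzene ring, and neither of those carries a hydrogen. The reaction as drawn: `C1CC([C@H:7]2[c:3]3[cH:9][cH:1][cH:4][cH:6][c:5]3[CH2:10]2)C1>>C1CC(/[CH:7]=[c:3]2\[cH:9][cH:1][cH:4][cH:6][c:5]2=[CH2:10])C1`. The step drawn here, read from left to right, is an electrocyclic ring opening of a cyclobutene.

Note to self, get the skeleton straight. The reactant has a benzene ring with a four-membered ring fused onto it, plus a second four-membered ring, the cyclobutyl group, as a substituent. Don't mix those two up: the cyclobutene ring runs C7, C3, C5, C10 and closes back on C7, and the cyclobutyl ring keeps all its bonds as drawn. Nothing carries a formal charge on either side, and reactant and product are isomers. Every hydrogen stays on its carbon.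

One bond breaks and none forms. The one that goes is C10-C7, the single bond across the cyclobutene ring from the fusion bond C3-C5. C3-C7 rises to a double bond, and C10-C5 rises to a double bond. The fusion bond C3-C5 drops to a single bond. Around the old benzene ring, C5-C6 drops to a single bond, while C4-C6 and C1-C9 each rise to a double bond.

The product is a six-membered carbon ring with two exocyclic double bonds on neighbouring ring carbons. C7, a stereocentre in the reactant, now bears one hydrogen and the cyclobutyl group on a double-bond carbon, with that group cis to C9 as drawn. C10 is now a terminal methylene.

The geometries come from B3LYP-D3(BJ)/def2-SVP; the barriers, electronic energies in the gas phase, count from the reactant at its lowest located minimum. The barrier of this step: 39.3 kcal/mol at B3LYP/def2-SVP; 39.8 kcal/mol at B3LYP-D3(BJ)/def2-SVP; the move, +0.5 kcal/mol. Over 208 steps of the class, computed alike, that change has a median of -0.7 kcal/mol; its middle eight tenths run from -1.0 kcal/mol to +0.1 kcal/mol: this step lies over the upper end of that span. The barrier at B3LYP/def2-SVP with the class's median added came within 0.8 kcal/mol of the barrier at B3LYP-D3(BJ)/def2-SVP in eight of ten or more of these steps: allow for as much on a next step of the class. For this step the sum is 38.6 kcal/mol and the barrier at B3LYP-D3(BJ)/def2-SVP 39.8 kcal/mol: 1.2 kcal/mol apart, outside the allowance.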